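`Cc1ccc([C:2]2=[CH:5][CH2:7][S:3](=O)(=O)[C@@H:9]2C)cc1`

Two oxygens sit on S3, two hydrogens on C7, and a methyl group on C9. C2, next to C9, bears a para-tolyl group and is double-bonded to C5. The reactant holds a five-membered ring with one sulfur in it.

What does the step do to these atoms? The reaction as drawn is `Cc1ccc([C:2]2=[CH:5][CH2:7][S:3](=O)(=O)[C@@H:9]2C)cc1>>Cc1ccc(/[C:2]([CH:5]=[CH2:7])=[CH:9]\C)cc1.O=[S:3]=O`. As drawn, from left to right, this step is a cheletropic loss of sulfur dioxide from a 3-sulfolene to a diene. C7-S3 and C9-S3 break, and S3 leaves with its two oxygens as sulfur dioxide. C7-C5 rises to a double bond, C2-C9 rises to a double bond, and C5-C2 drops to a single bond.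

How hard should that be, judging from the structures alone? The forecaster reasoned that the step would be thermally accessible without being facile. It reasoned that the stability of sulfur dioxide would help to keep the barrier in check. The forecaster thought that the aryl group on C2 would stabilise the transition state. It reasoned that the methyl group on C9 would lower the cost of stretching C9-S3. Both groups were expected to trim the barrier slightly. The forecaster expected the fragmentation to be uphill in electronic energy because two strong carbon-sulfur bonds would be traded for one additional carbon-carbon pi bond and a stronger sulfur-oxygen framework.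

How high does the calculation place the saddle point? The level is ωB97M-V/def2-TZVP//B3LYP-D3(BJ)/def2-SVP in the gas phase and the energies are given in electronic energy, unless something else is named; a barrier is counted from the reactant at its lowest located minimum. The saddle point stands at a 33.0 kcal/mol barrier in electronic energy above the reactant at its lowest located minimum at ωB97M-V/def2-TZVP//B3LYP-D3(BJ)/def2-SVP in the gas phase. The blind forecast of 32.0 kcal/mol for the barrier in electronic energy above the reactant at its lowest located minimum at ωB97M-V/def2-TZVP//B3LYP-D3(BJ)/def2-SVP in the gas phase was 1.0 kcal/mol too low, which counts as a hit.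

What does the same saddle point cost in other kinds of energy? Zero-point energy comes in next, with a 30.8 kcal/mol barrier in electronic energy with zero-point energy above the reactant at its lowest located minimum at ωB97M-V/def2-TZVP//B3LYP-D3(BJ)/def2-SVP in the gas phase. Enthalpy brings a 31.2 kcal/mol barrier in enthalpy above the reactant at its lowest located minimum at ωB97M-V/def2-TZVP//B3LYP-D3(BJ)/def2-SVP in the gas phase. The step to free energy brings a 30.0 kcal/mol barrier in free energy (harmonic, 1 atm) above the reactant at its lowest located minimum at ωB97M-V/def2-TZVP//B3LYP-D3(BJ)/def2-SVP in the gas phase. The treatment of low modes after Grimme places each vibration's entropy between that of a harmonic oscillator and that of a free rotor, the closer to the rotor the softer the vibration, while zero-point energy and enthalpy stay harmonic. With that treatment the calculation holds a 30.2 kcal/mol barrier in free energy (low modes after Grimme, 1 atm) above the reactant at its lowest located minimum at ωB97M-V/def2-TZVP//B3LYP-D3(BJ)/def2-SVP in the gas phase. The standard state comes last, with a 30.0 kcal/mol barrier in free energy (harmonic, 1 M) above the reactant at its lowest located minimum at ωB97M-V/def2-TZVP//B3LYP-D3(BJ)/def2-SVP in the gas phase and then a 30.2 kcal/mol barrier in free energy (low modes after Grimme, 1 M) above the reactant at its lowest located minimum at ωB97M-V/def2-TZVP//B3LYP-D3(BJ)/def2-SVP in the gas phase.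

And what do other levels give for the same structures? On the geometries optimised at B3LYP-D3(BJ)/def2-SVP, the saddle point's and those of the minima on both sides, the barrier in electronic energy above the reactant at its lowest located minimum in the gas phase comes to 20.4 kcal/mol at B3LYP-D3(BJ)/def2-SVP, 22.9 kcal/mol at B3LYP-D3(BJ)/6-31G(d), 27.7 kcal/mol at M06-2X/6-311+G(d,p), 31.3 kcal/mol at M06-2X/def2-TZVP and 33.0 kcal/mol at ωB97M-V/def2-TZVP. Set against the geometry's own level, going from B3LYP-D3(BJ)/def2-SVP to B3LYP-D3(BJ)/6-31G(d)//B3LYP-D3(BJ)/def2-SVP, in electronic energy in the gas phase, raises the barrier, counted from the reactant at its lowest located minimum, by 2.5 kcal/mol. In the same comparison, going from B3LYP-D3(BJ)/def2-SVP to M06-2X/6-311+G(d,p)//B3LYP-D3(BJ)/def2-SVP, in electronic energy in the gas phase, raises the barrier, counted from the reactant at its lowest located minimum, by 7.4 kcal/mol. Likewise, going from B3LYP-D3(BJ)/def2-SVP to M06-2X/def2-TZVP//B3LYP-D3(BJ)/def2-SVP, in electronic energy in the gas phase, raises the barrier, counted from the reactant at its lowest located minimum, by 10.9 kcal/mol.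

Where does the step lead? The path ends with a 15.5 kcal/mol reaction energy in electronic energy between the minima at the two ends of the path at ωB97M-V/def2-TZVP//B3LYP-D3(BJ)/def2-SVP in the gas phase. The same path shows a 2.4 kcal/mol reaction energy in electronic energy between the minima at the two ends of the path at B3LYP-D3(BJ)/def2-SVP in the gas phase. The step also has an 18.9 kcal/mol reaction energy in electronic energy between the separate, relaxed molecules of the two sides at ωB97M-V/def2-TZVP//B3LYP-D3(BJ)/def2-SVP in the gas phase. The blind forecast of 13.0 kcal/mol for the reaction energy in electronic energy between the separate, relaxed molecules of the two sides at ωB97M-V/def2-TZVP//B3LYP-D3(BJ)/def2-SVP in the gas phase was 5.9 kcal/mol too low.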